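A vinyl group on one side and a methylene group bearing a methyl carbonate on the other: these are the groups next to the reacting atoms in `C=C[N:8]=[N+:9]=[N-:5].COC(=O)OC[C:1]#[CH:6]>>C=C[n:8]1[n:9][n:5][c:1](COC(=O)OC)[cH:6]1`. The step drawn here, read from left to right, is a 1,3-dipolar cycloaddition of an azide to an alkyne.

Where exactly do these groups stand? In the azide, N8 bears the vinyl group, and N5 is the terminal nitrogen, with no substituent. The formal charges are plus on N9 and minus on N5. In the alkyne, C6 is the terminal carbon and bears one hydrogen, while C1 bears the methylene group.

Which bonds form? Two bonds form: N8-C6 joins the vinyl-bearing nitrogen to the hydrogen-bearing carbon, and N5-C1 joins the terminal nitrogen to the carbon with the methylene group.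

What becomes of the bonds between the partners' own atoms? N8-N9 and N9-N5, drawn double in the azide, and C6-C1, drawn triple in the alkyne, are all ring bonds in the product.

What does the product look like? It holds a five-membered ring of three nitrogens and two carbons, and it has no formal charges. The ring atoms N8 and C1, which hold the two substituents, are both bonded to C6.

Each barrier stands above the separated molecules; the geometries are those optimised in the gas phase, and a solvent model enters by single-point energies on them; one level serves throughout, B3LYP-D3(BJ)/def2-SVP, and the energies are electronic. In the gas phase this step's barrier is 12.5 kcal/mol; in a conductor-like polarizable continuum model of acetonitrile it is 14.2 kcal/mol; the shift with the change of medium is +1.7 kcal/mol. Looking at all 486 counted steps of this class, the same change of medium shifts the barrier by +2.0 kcal/mol in the median, and by +1.0 kcal/mol to +3.1 kcal/mol in eight of ten; this step is one of the counted; it lies within that span. Where a further step of this class comes in, the barrier in the gas phase plus 2.0 kcal/mol serves as the estimate of the one in the conductor-like model of acetonitrile, the margin being 1.1 kcal/mol (so far does the span reach from its median); what the margin covers is the shift's spread among the counted steps, not a model's error; with 1.1 kcal/mol of margin on 2.0 kcal/mol, eight cases of ten share the sign of the shift, while its size runs from +1.0 kcal/mol to +3.1 kcal/mol. For the step at hand, 12.5 kcal/mol plus 2.0 kcal/mol gives 14.5 kcal/mol; the barrier computed in the conductor-like model of acetonitrile is 14.2 kcal/mol; the gap, 0.3 kcal/mol, lies inside the margin; had nothing been added, 1.7 kcal/mol would lie between the two.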